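How close can someone get to the barrier and the transition state of this step from the structures alone?

Let us begin with what the forecaster could see, and what not. It could see the structures and the bonds that change, and it could see no number of the calculation. The drawing in front of it was this: `COC(OC)[S@@:7](=[O:4])[S:5][CH3:8]>>COC(OC)[S:7][OH:4].[S:5]=[CH2:8]`. As drawn, from left to right, this step is a syn elimination of a thiosulfinate over five centres, giving a thiocarbonyl compound and a sulfenic acid. Read the left side with care. S7 carries the dimethoxymethyl group, a double bond to O4 and a single bond to S5. S5 carries the methyl carbon C8, and H8 is one of the hydrogens on C8. Going across the arrow, H8-O4 forms, H8-C8 and S5-S7 break, C8-S5 rises to a double bond and S7-O4 drops to a single bond.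

Now the reasoning. The forecaster pictured O4 plucking H8 from C8 during the stretching of S5-S7. It reasoned that an unsubstituted C8 offers nothing to stabilize the developing carbon-sulfur double bond. The forecaster judged H8 to be a plain alkyl hydrogen with only weak acidification from the neighbouring sulfur. The forecaster thought that the long and weak sulfur-sulfur bond should help the fragmentation. O4 was thought to be a reasonably good internal base. The forecaster reasoned that the barrier should come from weighing the unfavourable energy of the products against that weak bond. It reasoned that a concerted shift with a high product side should put the transition state roughly midway. The forecaster expected H8 to stand between C8 and O4 with S5-S7 substantially stretched. It also expected H8-C8 to be stretched somewhat more than H8-O4 is shortened.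

Now to the calculation. Unless something else is named, barriers are counted from the minimum at the reactant end of the path and given in free energy (harmonic, 1 atm), in the gas phase, at ωB97M-V/def2-TZVP//B3LYP-D3(BJ)/def2-SVP. The step comes with a reaction energy of 18.8 kcal/mol between the minima at the two ends of the path, in free energy (harmonic, 1 atm) at ωB97M-V/def2-TZVP//B3LYP-D3(BJ)/def2-SVP in the gas phase. For the climb, the calculation gives a barrier that comes to 25.6 kcal/mol above the minimum at the reactant end of the path, in free energy (harmonic, 1 atm) at ωB97M-V/def2-TZVP//B3LYP-D3(BJ)/def2-SVP in the gas phase. The blind forecast of 34.0 kcal/mol for the barrier in free energy (harmonic, 1 atm) above the minimum at the reactant end of the path at ωB97M-V/def2-TZVP//B3LYP-D3(BJ)/def2-SVP in the gas phase was 8.4 kcal/mol too high.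

Next comes the hydrogen in transit. On the carbon side, the optimised structures have H8-C8 at 1.10 Å at the reactant end of the path and H8-C8 at 1.41 Å at the transition state. The forecast of 1.38 Å for H8-C8 was 0.03 Å too short, which counts as a hit. The oxygen side of the path has H8-O4 at 0.99 Å at the product end of the path and H8-O4 at 1.19 Å at the transition state. The forecast of 1.22 Å for H8-O4 was 0.03 Å too long, which counts as a hit. The sulfur-sulfur bond stands with S5-S7 at 2.21 Å at the reactant end of the path and S5-S7 at 2.58 Å at the transition state. The saddle point also has an angle H8-C8-S5-S7 of -3° at the transition state.

By bond order is meant the Wiberg bond order in the IAO basis, by charge the IAO charge, at B3LYP-D3(BJ)/def2-SVP. With that, how far have the bonds come? The computed structure shows a bond order of 0.48 for H8-O4 at the transition state, a bond order of 0.40 for H8-C8 and a bond order of 0.42 for S5-S7. Here the bond order of H8-C8 at the transition state, 0.40, and that of S5-S7, 0.42, are about the same. The two remaining bonds of the ring stand with a bond order of 1.41 for C8-S5 at the transition state and a bond order of 1.10 for S7-O4. The charges on the two ends of the old double bond read as pairs: a charge of -0.79 e on O4 at the reactant end of the path and a charge of -0.63 e on O4 at the transition state, then a charge of 0.89 e on S7 at the reactant end of the path and a charge of 0.60 e on S7 at the transition state.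

H8-O4 has made 58% of its change in bond order, and H8-C8 has made 59% of its change in bond order. At the transition state, H8-C8 and H8-O4 are about equally far along. S5-S7 has made 54% of its change in bond order at the transition state. On average the three forming and breaking bonds stand at 57% of their change in bond order, with a synchronicity of 0.97 at the transition state. Along the path the bonds change in one stage, and along the path H8-C8 and H8-O4 change together. On the look of the transition state as a whole: the blind forecast that the transition state would be central holds: this is a central transition state.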